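Every bond to be made or broken carries a label on its non-hydrogen atom in the reaction as drawn: `[H]/[N:5]=[CH:8]/OO.C[CH2:3][CH3:4]>>C[CH:3]=[CH2:4].OO[CH2:8][NH2:5]`. What changes in this step is this: a carbon-hydrogen bond forms, a hydrogen-nitrogen bond forms, two carbon-hydrogen bonds break, a carbon-carbon single bond becomes a double bond and a carbon-nitrogen double bond becomes a single bond; the class of this step holds steps that start from two molecules, taken from a public data set and computed anew, that share one pattern of such changes with it. The sorting looks at the changing bonds and at which of them share an atom, at nothing beyond in the molecules; the members hold up to 9 non-hydrogen atoms. One partner is an imine: N5 is double-bonded to C8, N5 bears one hydrogen, and C8 bears one hydrogen and a hydroperoxy group. The other partner is propane, in which C3 is the middle carbon, with a methyl group, H3 and one further hydrogen, and C4 is an end carbon, with H4 and two further hydrogens. Hydrogen H3 is lost from C3: C3-H3 breaks and H3-C8 forms. Hydrogen H4 is lost from C4: C4-H4 breaks and H4-N5 forms. C3-C4 rises to a double bond and C8-N5 drops to a single bond. At the saddle point the reacting atoms C3, H3, C8, N5, H4 and C4 form a ring of six atoms. The products are propene, in which C3 bears the methyl group and one hydrogen and C4 is a methylene end, and a hydroperoxide in which C8 bears two hydrogens, the hydroperoxy group and N5, and N5 is an amino group with the former H4 as its second hydrogen. One level throughout, B3LYP-D3(BJ)/def2-SVP, gas phase, geometries and harmonic frequencies included; in this class two molecules meet at the saddle point; each barrier is taken from the separated molecules. The energy that vibrations keep at absolute zero, the zero-point energy, differs between starting point and saddle point: that difference is added to the electronic barrier. With zero-point energy the barrier of this step reads 47.1 kcal/mol, in electronic energy 50.8 kcal/mol: they differ by the correction, -3.7 kcal/mol. 43 of this class's steps give a median correction of -3.1 kcal/mol; their middle four fifths span -3.8 kcal/mol to -2.5 kcal/mol; the step told here lies inside that range. An estimate for a further step of the class: its electronic barrier with 3.1 kcal/mol taken off, give or take 0.7 kcal/mol; at least four counted steps in five bear that out. On this step the rule predicts 47.7 kcal/mol, the calculation finds 47.1 kcal/mol, 0.6 kcal/mol away, inside the margin. On the same geometries the more reliable ωB97M-V/def2-TZVP gives this step an electronic barrier of 58.7 kcal/mol.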